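What sits on the reacting atoms, and what stands next to them, in `Brc1ccc(-c2cc[c:5]([N:1]=[N+:3]=[N-:4])[n:8]c2)cc1>>Brc1ccc(-c2cc[c:5]3[n:1][n:3][n:4][n:8]3c2)cc1`? C5 is a ring carbon of a pyridine, and it carries the azide group through N1. N8 is the ring nitrogen bonded to C5, and it bears no substituent. The azide chain runs from N1 through N3 to N4, and N4 ends it with nothing further attached. N3 carries a formal positive charge and N4 a formal negative charge.

The step drawn here, read from left to right, is an azide-tetrazole ring closure.

What else does the reactant `[N-:4]=[N+:3]=[N:1][c:5]1ccc(-c2ccc(Br)cc2)c[n:8]1` bear? Its pyridine ring has six atoms: N8, C5 and four further carbons. Three of those four carry hydrogen. The fourth carries a bromophenyl group, with the bromine on the phenyl carbon opposite the point of attachment. The other ring neighbour of C5 is a carbon with a hydrogen, and so is the other ring neighbour of N8. The bromophenyl group stands two ring bonds from N8 and three from C5, so it sits on no atom bonded to a reacting atom.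

Which bonds change? N8-N4 forms, and it is the one new bond of the step. C5 and N8 are already bonded to each other, so this new bond closes a ring through C5, N1, N3, N4 and N8. No bond breaks anywhere in the drawing. C5-N1, a single bond in the azide, gains double-bond character. N3-N4, drawn as a double bond in the azide, stands in the new ring in the product.

What does the product `Brc1ccc(-c2cc[c:5]3[n:1][n:3][n:4][n:8]3c2)cc1` look like? It is a fused pair of rings. A five-membered ring of four nitrogens and one carbon shares two atoms with the six-membered ring of the former pyridine. The shared atoms are C5 and N8, and N8 now has three ring bonds. The formal charges of the azide are gone, and the product is drawn with none. The bromophenyl group stays on its carbon, unchanged.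

One question remains for the path between these two structures: how far has N8-N4 come at its saddle point?

A bond's progress is the share made of its change in Wiberg bond order from end to end of the path; the energies, electronic, in the gas phase, at B3LYP-D3(BJ)/def2-SVP, count from the minimum at the reactant end of the path. The barrier comes to 20.8 kcal/mol, the reaction energy to +1.9 kcal/mol. The saddle point has N8-N4 at 1.97 Å (bond order 0.45).

At the saddle point the forming bond has come 37% of its way; its class, 382 steps computed alike, has a median of 36%, with eight of ten from 23% to 39%: this step lies inside that span. Cut in two at their median reaction energy, +0.9 kcal/mol, these steps part so: the half with the lower reaction energies has its saddle points at a median of 25%, the other half at 38%: in this class the bonds have come less far at the saddle points of the steps with the lower reaction energies; this step is of the half with the higher reaction energies. Three classes computed alike, in the order of their median reaction energies, each with that median and with the median of how far the bonds have come at its saddle points: 123 steps of the kind a 1,3-dipolar cycloaddition of an azomethine ylide to an alkyne: -67.2 kcal/mol, 21%; 251 steps of the kind a [2+2] cycloaddition of two ketenes to a 4-alkylidene beta-lactone (the diketene type): -30.8 kcal/mol, 33%; this step's own class, 382 steps: +0.9 kcal/mol, 36%. A next step of this step's class has 13 points to allow for around the class's median: eight of ten or more of its steps keep within that; less far the lower that next step's reaction energy. B3LYP-D3(BJ)/def2-SVP puts this step's reaction energy too high: on the same geometries ωB97M-V/def2-TZVP gives -4.0 kcal/mol. In electronic energy the step is therefore downhill, not uphill. At ωB97M-V/def2-TZVP the median reaction energy for this step's class would be about -5 kcal/mol in place of +0.9 kcal/mol, so over half of the steps counted for it are downhill, not uphill.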